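In `Fc1ccccc1[C:2]#[N+:6][S-:1].NC(=O)[CH:3]=[CH2:7]>>NC(=O)[C@H:3]1[C:2](c2ccccc2F)=[N:6][S:1][CH2:7]1`, a fluorophenyl ring sits on C2 and an amide group sits on C3. The step drawn here, read from left to right, is a 1,3-dipolar cycloaddition of a nitrile sulfide to an alkene.

The left side holds two molecules. In the nitrile sulfide, C2 is triple-bonded to N6, which carries the formal plus charge, and N6 is bonded to S1, a terminal sulfur with the formal minus charge. The fluorine stands on the ring carbon right next to the one bonded to C2. The second molecule is acrylamide: C3 carries one hydrogen and the carbonyl carbon of the amide, and C7 is a methylene end, double-bonded to C3.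

The right side is one neutral molecule, built on a five-membered ring of C3, C2, N6, S1 and C7, with one sulfur, one nitrogen and three carbons. Two bonds are new on the product side, C2-C3 and S1-C7. No link between two atoms is gone outright. C2-N6 is drawn triple on the left and double on the right, and C3-C7 drops to a single bond. The formal charges on N6 and S1 are gone from the drawing. The two substituted carbons, C2 and C3, are neighbours in the ring, and S1 is bonded to the methylene carbon C7. C3 now has four different partners, its hydrogen, the amide group, C2 and C7, and it is drawn as a stereocentre.

One set of geometries, optimised at B3LYP-D3(BJ)/def2-SVP, serves both levels; electronic energies in the gas phase are used throughout; a reaction energy is the difference between the separate, relaxed molecules of the two sides. For this step the calculation gives a reaction energy of -44.9 kcal/mol at B3LYP-D3(BJ)/def2-SVP and of -51.5 kcal/mol at ωB97M-V/def2-TZVP; that is a shift of -6.6 kcal/mol. For this class (792 counted steps), the median shift is -7.6 kcal/mol and eight of ten fall between -9.4 kcal/mol and -6.3 kcal/mol; this step, one of those counted, lies inside that span. On a further step of the class, the reaction energy at ωB97M-V/def2-TZVP is estimated as the one at B3LYP-D3(BJ)/def2-SVP less 7.6 kcal/mol, give or take 1.8 kcal/mol, that span's farthest reach from its median; the margin is on the shift between the two levels alone, not on how accurate either level is. Worked on this step, -44.9 kcal/mol less 7.6 kcal/mol makes -52.5 kcal/mol; the value computed at ωB97M-V/def2-TZVP is -51.5 kcal/mol, 1.0 kcal/mol away, inside the margin.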